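What can be read off the drawing before any energy is known? In `CCC/[CH:9]=[CH:5]/[O:2][CH2:3][CH:8]=[CH2:4]` the oxygen O2 links a vinyl carbon, C5, to an allylic methylene, C3. C9 carries a propyl chain, while C4 is an unsubstituted methylene end and C8 bears only hydrogen. On the way to `CCC[C@@H:9]([CH2:4][CH:8]=[CH2:3])[CH:5]=[O:2]` C9-C4 forms and O2-C3 breaks. C5-O2 rises to a double bond and C3-C8 rises to a double bond, whereas C9-C5 drops to a single bond and C8-C4 drops to a single bond. The reacting atoms form a ring of six atoms at the transition state, in the chair shape.

How high would the climb be, judged from the structures alone? The forecaster reasoned that only plain alkyl groups sit on the reacting atoms. It thought that the propyl chain on C9 would ease the step only slightly. With no conjugating group or further heteroatom at hand, the barrier was expected in the usual range for a thermal shift of this kind. For the reaction energy the forecaster argued that the new carbonyl group should outweigh the enol ether linkage given up, so that the step should release energy. It thought that the alkyl branch next to the carbonyl would add some stabilisation.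

Which convention has to be fixed before a number means anything? Here the level is ωB97M-V/def2-TZVP//B3LYP-D3(BJ)/def2-SVP in the gas phase and the energies are given in electronic energy, unless something else is named; a barrier is counted from the reactant at its lowest located minimum. With that settled, the saddle point stands as a 31.8 kcal/mol barrier in electronic energy above the reactant at its lowest located minimum at ωB97M-V/def2-TZVP//B3LYP-D3(BJ)/def2-SVP in the gas phase. On the height of the climb, the blind forecast of 29.0 kcal/mol for the barrier in electronic energy above the reactant at its lowest located minimum at ωB97M-V/def2-TZVP//B3LYP-D3(BJ)/def2-SVP in the gas phase was 2.8 kcal/mol too low. The blind forecast of -18.0 kcal/mol for the reaction energy in electronic energy between the separate, relaxed molecules of the two sides at ωB97M-V/def2-TZVP//B3LYP-D3(BJ)/def2-SVP in the gas phase was 1.1 kcal/mol too low, which counts as a hit.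

What becomes of this number when the kind of energy changes? With vibrations in their ground state, going from electronic energy to electronic energy with zero-point energy at B3LYP-D3(BJ)/def2-SVP in the gas phase lowers the barrier, counted from the reactant at its lowest located minimum, by 1.2 kcal/mol. The enthalpy of activation is the difference in heat content between the saddle point and the reactant, thermal terms included. For this step, going from electronic energy to enthalpy at B3LYP-D3(BJ)/def2-SVP in the gas phase lowers the barrier, counted from the reactant at its lowest located minimum, by 1.8 kcal/mol. Next comes the free energy, where going from electronic energy to free energy (harmonic, 1 atm) at B3LYP-D3(BJ)/def2-SVP in the gas phase moves the barrier, counted from the reactant at its lowest located minimum, by 0.1 kcal/mol, which counts as about the same. How are the low modes handled? With the other treatment the calculation gives a 31.5 kcal/mol barrier in free energy (low modes after Grimme, 1 atm) above the reactant at its lowest located minimum at ωB97M-V/def2-TZVP//B3LYP-D3(BJ)/def2-SVP in the gas phase. And the standard state? There the result is a 31.9 kcal/mol barrier in free energy (harmonic, 1 M) above the reactant at its lowest located minimum at ωB97M-V/def2-TZVP//B3LYP-D3(BJ)/def2-SVP in the gas phase.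

From where else can one count? The path itself ends in a minimum of its own, and from it the computed climb is a 30.3 kcal/mol barrier in electronic energy above the minimum at the reactant end of the path at ωB97M-V/def2-TZVP//B3LYP-D3(BJ)/def2-SVP in the gas phase.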